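Start with what the forecaster could see, and what it could not: it had the structures, the bonds that change, the level, the medium and the question, and it had no number of the calculation. You stand in the same place now. Here is the step: `C[CH:9]=[N+:8]=[N-:1].CCO[C:6]#[CH:5]>>CCO[C:6]1=[CH:5][C@@H:9](C)[N:8]=[N:1]1`. The step drawn here, read from left to right, is a 1,3-dipolar cycloaddition of a diazo compound to an alkyne. Partner A is `C[CH:9]=[N+:8]=[N-:1]`, which bears N1, N8 and C9, and partner B is `[CH:5]#[C:6]OCC`, which bears C5 and C6. Look at the drawing. C9 carries a methyl group, C6 carries the ethoxy group and C5 carries a hydrogen. C9-C5 forms and N1-C6 forms. The product has a ring of five atoms.

Which end of each partner would you bet on? The forecaster reasoned that the methyl group made C9 the nucleophilic end of the dipole. It thought that the ethoxy group pushed electron density into the alkyne. It reasoned that C5 would then hold the largest orbital coefficients, and that C6 would become the partly positive carbon. The forecaster expected the contact between C9 and C5 to be the main interaction at the transition state. N1 was thought to be the less reactive terminus, and it should approach C6 only loosely. So the forecaster expected a short C9-C5 distance and a much longer N1-C6 distance.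

And the height of the climb? The forecaster judged both partners electron-rich and expected a frontier gap that was not small. It thought that a strongly exothermic ring closure should ease the way from the other side. The forecaster concluded that the transition state should sit early on the path, with both forming bonds still long and the ring far from formed.

Now the calculation. How long are the two new bonds? In the optimised structure you find C9-C5 measuring 2.25 Å at the transition state. The forecast of 2.20 Å for C9-C5 was 0.05 Å too short, which counts as a hit. On the nitrogen side you find N1-C6 measuring 2.51 Å. As for that second contact, the forecast of 2.55 Å for N1-C6 was 0.04 Å too long, which counts as a hit. For scale, the path closes with C9-C5 measuring 1.49 Å at the product end of the path and N1-C6 measuring 1.43 Å. The path has a single stage.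

A word on the scale of bonding: bond orders are Wiberg bond orders in the IAO basis and charges are IAO charges, at B3LYP-D3(BJ)/def2-SVP. How far have the two new bonds come? Here you meet C9-C5 with a bond order of 0.28 at the transition state and N1-C6 with a bond order of 0.19. Among the bonds already present, the calculation finds C9-N8 with a bond order of 1.33, C5-C6 with a bond order of 2.47 and N8-N1 with a bond order of 2.27. C9-C5 has covered 28% of the way to its product bond order, and N1-C6 has covered 18% of the way to its product bond order. The two forming bonds have made 23% of their change in bond order on average. The step carries a synchronicity of 0.79 at the transition state. On the place of the saddle point along the path, the blind forecast that the transition state would be early holds: the saddle point is early.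

Now the energies. The setting, unless another is named: electronic energy, ωB97M-V/def2-TZVP//B3LYP-D3(BJ)/def2-SVP, the gas phase, with a barrier measured from the complex of the two partners. The whole step comes with a -64.5 kcal/mol reaction energy between the minima at the two ends of the path, in electronic energy at ωB97M-V/def2-TZVP//B3LYP-D3(BJ)/def2-SVP in the gas phase. What does it cost to bend the partners into shape? The electronic distortion energy of partner A at B3LYP-D3(BJ)/def2-SVP in the gas phase, 13.4 kcal/mol, is larger than that of partner B, 11.2 kcal/mol. The 13.4 kcal/mol of electronic energy to distort partner A, the 11.2 kcal/mol of electronic energy to distort partner B and the electronic interaction energy of -13.1 kcal/mol between them add up to the barrier of 11.5 kcal/mol in electronic energy above the separated molecules at B3LYP-D3(BJ)/def2-SVP in the gas phase. How high is the climb from the complex? The calculation gives an 18.7 kcal/mol barrier above the complex of the two partners, in electronic energy at ωB97M-V/def2-TZVP//B3LYP-D3(BJ)/def2-SVP in the gas phase. The blind forecast of 17.0 kcal/mol for the barrier in electronic energy above the complex of the two partners at ωB97M-V/def2-TZVP//B3LYP-D3(BJ)/def2-SVP in the gas phase was 1.7 kcal/mol too low, which counts as a hit.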